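The one bond to be made in `C1[C@]2(C)C([C@@H](CC[C@@]2([C@H](CC1)C)C)[CH:8]O)=O.[CH:4](C(OC)=O)=[CH2:6]>>C[C@]12CC[C@@H]([C@@H:8](O)[CH2:6][CH:4]C(OC)=O)C(=O)[C@]1(CCC[C@@H]2C)C` is C8-C6, and the drawn structures show none that breaks. C6-C4 turns into a single bond. What happens here is an addition of a carbon radical to an alkene that bears an acceptor group. C8 carries a hydroxyl group and one hydrogen, and its third neighbour is a ring carbon that stands next to the ketone carbonyl of the substrate. In the methyl acrylate, C6 is the methylene end of the alkene and C4 bears the ester group. In the drawn product, C4 has one hydrogen, the ester group and C6 as its neighbours, and it is the radical carbon. Two questions are open at the saddle point. How far apart are C8 and C6 there, and how far has C6-C4 stretched from its length in the alkene? The methyl acrylate has C6-C4 measuring 1.32 Å at the reactant end. The calculation locates C8-C6 at 2.31 Å at the saddle, beside C6-C4 of length 1.35 Å in the transition structure. The new bond and the former alkene bond then appear as C8-C6 at 1.54 Å in the path's last minimum and C6-C4 at 1.48 Å at the path's product end. What does it cost to reach the saddle point, and where does the step end? Both geometries and energies are those of OrbMol v2 (a neural network potential). Here energies are gas-phase electronic energy, counted from the two partners' complex. This step has a barrier that comes to 2.9 kcal/mol. Its balance is a reaction energy of -27.6 kcal/mol from one end of the path to the other. The start is one located arrangement of the partners, in one conformer, which need not be the lowest. The potential was fitted to ωB97M-V with def2-TZVPD.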